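`C1C[N+:5]([O-:7])=[CH:1]C1.FC(F)(F)[N:3]=[CH2:2]`

Which bonds have to be made and broken, C1-N3 and O7-C2 among them, in `C1C[N+:5]([O-:7])=[CH:1]C1.FC(F)(F)[N:3]=[CH2:2]>>FC(F)(F)[N:3]1[C@H:1]2CCC[N:5]2[O:7][CH2:2]1`?

The step drawn here, read from left to right, is a 1,3-dipolar cycloaddition of a nitrone to an imine.

C1-N3 and O7-C2 are the two new bonds on the product side. The nitrone `[O-:7][N+:5]1=[CH:1]CCC1` is a five-membered ring of N5, C1 and three methylene carbons. C1 carries one hydrogen and is double-bonded to N5; N5 bears a positive formal charge, and O7, outside the ring, bears a negative one. The imine `[CH2:2]=[N:3]C(F)(F)F` is an open chain: C2 is a methylene end double-bonded to N3, and N3 carries the trifluoromethyl group. The product `FC(F)(F)[N:3]1[CH2:2][O:7][N:5]2CCC[C@@H:1]21` holds two five-membered rings that share C1 and N5. The new ring runs through N3, C1, N5, O7 and C2; the other is the ring of the nitrone. What is given up is the second bond of each of the two double bonds: C1-N5 drops to a single bond and N3-C2 drops to a single bond. The product carries no formal charge. C1 now bears N3, N5, a ring methylene carbon and one hydrogen, and it is drawn as a stereocentre.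

Both levels are run on one set of geometries, from B3LYP-D3(BJ)/def2-SVP; reaction energies are differences between the separate, relaxed molecules of the two sides; the energies are electronic, in the gas phase.

This step's reaction energy reads -21.3 kcal/mol at B3LYP/def2-SVP and -27.8 kcal/mol at B3LYP-D3(BJ)/def2-SVP: a shift of -6.5 kcal/mol.

For this class (73 counted steps), the median shift is -7.5 kcal/mol and eight of ten fall between -8.5 kcal/mol and -6.2 kcal/mol; this step, one of those counted, lies inside that span.

As to a further step of the class, the reaction energy at B3LYP-D3(BJ)/def2-SVP is estimated as the one at B3LYP/def2-SVP less 7.5 kcal/mol, with a margin of 1.3 kcal/mol, that span's farthest reach from its median; what the margin covers is the shift's spread among the counted steps, not the error of either level.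

Worked on this step, -21.3 kcal/mol less 7.5 kcal/mol makes -28.8 kcal/mol, where B3LYP-D3(BJ)/def2-SVP gives -27.8 kcal/mol; the difference, 1.0 kcal/mol, is inside the margin.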